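Given `[CH2:7]=[O+:4][O-:8].Fc1c(F)c(F)c(C[OH:9])c(F)c1F>>Fc1c(F)c(F)c(C[O:9][CH2:7][O:4][OH:8])c(F)c1F`, which bonds does this step make and break, and what does the calculation find for it?

Two bonds have to be made, C7-O9 and O8-H9, and one has to be broken, O9-H9. The step drawn here, read from left to right, is an addition of the O-H bond of a single water or alcohol molecule across a carbonyl oxide, computed in the gas phase.

Two molecules stand on the left. One is the carbonyl oxide, a chain of three heavy atoms: C7 is a methylene carbon at one end, drawn with a double bond to the central oxygen O4, and O8 is the terminal oxygen. O4 carries a formal positive charge and O8 a formal negative charge. Beyond its two hydrogens, C7 bears no substituent. The other molecule is pentafluorobenzyl alcohol, a benzene ring with fluorine on five of its six carbons. The sixth ring carbon bears a methylene group, and that group ends in the hydroxyl oxygen O9 with its hydrogen H9.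

One molecule stands on the right, pentafluorobenzyloxymethyl hydroperoxide. The former H9 is now bonded to O8, and that end of the former carbonyl oxide has become a hydroperoxide group. O9 is now an ether oxygen, bridging the benzylic methylene group and C7. C7-O4 drops to a single bond. The product is drawn with no formal charges, and C7 is now a methylene carbon between two oxygens, O4 and O9.

In this class two molecules become one; each reaction energy is the difference between the separate, relaxed molecules of the two sides: what the product side has, less what the reactant side has; energies, geometries and harmonic frequencies alike come from B3LYP-D3(BJ)/def2-SVP, gas phase. This step's reaction energy: -55.5 kcal/mol in electronic energy, -51.7 kcal/mol with zero-point energy; the correction is +3.8 kcal/mol. The correction is a change in zero-point energy, the energy that every vibration keeps even at absolute zero: where two molecules join, part of their translation and rotation turns into new vibrations, which add to the product side's zero-point energy. Whatever the class, over 22,029 computed steps in which two molecules become one, the largest with 28 non-hydrogen atoms, around a median of +4.5 kcal/mol, four in five of the corrections lie from +3.4 kcal/mol to +5.6 kcal/mol; a step of an unknown class can go by this: add 4.5 kcal/mol to its electronic reaction energy, give or take 1.1 kcal/mol. That margin comes from the classes counted, most of them cycloadditions, and holds less often outside them. Set apart as this class, 95 counted steps show a median correction of +3.7 kcal/mol, with +2.9 kcal/mol to +4.9 kcal/mol for four in five; this step lies inside that range. On a further step of the class the estimate of the reaction energy with zero-point energy is its electronic reaction energy plus 3.7 kcal/mol, give or take 1.2 kcal/mol, as far as that range reaches from the median; such a margin covers the correction alone and says nothing of how accurate either reaction energy is. For this step the count of molecules alone leads to -51.0 kcal/mol, the calculation to -51.7 kcal/mol: a gap of 0.7 kcal/mol, inside the count's margin of 1.1 kcal/mol. With the class's median instead, -55.5 kcal/mol plus 3.7 kcal/mol makes -51.8 kcal/mol, 0.1 kcal/mol away from the computed -51.7 kcal/mol, inside the class's margin of 1.2 kcal/mol; here the class's rule comes nearer.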